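`CC[S@@:6](=O)C(F)F.Clc1ccc([C:4](=[O:8])[O:2][OH:3])cc1`

An ethyl group and a difluoromethyl group sit on the sulfur S6 of the sulfoxide `CC[S@@:6](=O)C(F)F`, beside its one oxygen, and the difluoromethyl carbon bears two fluorines and one hydrogen. The three groups on S6 differ, and the sulfoxide is drawn with a defined configuration at that atom. The peracid `[O:8]=[C:4]([O:2][OH:3])c1ccc(Cl)cc1` holds its reacting atoms in a chain: the carbonyl carbon C4 bears the carbonyl oxygen O8 and the peroxy oxygen O2, O2 is joined to O3, and O3 bears the hydrogen H3. C4 is also bonded to a benzene ring with a chlorine in the para position. The labelled reaction is `CC[S@@:6](=O)C(F)F.Clc1ccc([C:4](=[O:8])[O:2][OH:3])cc1>>CC[S@@:6](=O)(C(F)F)=[O:3].Clc1ccc([C:4]([OH:8])=[O:2])cc1`. The step drawn here, read from left to right, is an oxidation of a sulfoxide to a sulfone by a peracid. The barrier is computed for the neutral sulfoxide and the neutral peracid in the gas phase, so it gives no rate, and this step alone does not show how a sulfoxide compares with its sulfide. Two bonds form and two break. O3 has two single bonds in the peracid, and both are lost: the O3-O2 bond breaks and the O3-H3 bond breaks. The new S6-O3 bond forms, drawn as a double bond. H3 goes to the other oxygen of the peracid, where the H3-O8 bond forms. At the carbon of the peracid, the C4-O8 bond drops to a single bond and the O2-C4 bond rises to a double bond. S6 in the sulfone bears two oxygens, and C4 in the carboxylic acid bears the carbonyl oxygen O2 and the hydroxyl oxygen O8. One level throughout, B3LYP-D3(BJ)/def2-SVP, geometries and harmonic frequencies included; 298.15 K, ideal gases at 1 atm each; in this class two molecules meet at the saddle point; each barrier is taken from the separated molecules. Zero-point energy, thermal enthalpy and entropy all change on the way up; the first two changes, and minus the temperature times the third, make the electronic barrier a free energy of activation. A correction of +11.3 kcal/mol leads from this step's barrier of 7.1 kcal/mol in electronic energy to 18.4 kcal/mol in free energy. The entropy term alone comes to +11.3 kcal/mol: at the saddle point two molecules move as one unit, and free motion has turned into vibration. 53 steps counted for the class: a median correction of +11.0 kcal/mol, four in five between +10.4 kcal/mol and +11.7 kcal/mol; this step's correction lies inside that range. With only the electronic barrier of a further step in hand: add 11.0 kcal/mol, keep 0.7 kcal/mol as margin; at least four of five counted steps lay inside. 7.1 kcal/mol plus 11.0 kcal/mol makes 18.1 kcal/mol; computed: 18.4 kcal/mol; the gap, 0.3 kcal/mol, lies inside the margin.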